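The forecaster saw the structures and the list of bonds that change, and it saw no number from the calculation. The reactant is `CC[C:5]1=[CH:4][CH2:6][S:2](=O)(=O)[CH2:7]1`, a ring of five atoms. S2 carries two oxygens and sits between two methylene carbons, C6 and C7. The ring double bond joins C4 and C5, and the ethyl group stands on C5. C7 is bonded to the carbon with the ethyl group, while C6 is bonded to C4, which has only a hydrogen. The products are the diene `[CH2:6]=[CH:4][C:5](=[CH2:7])CC` and sulfur dioxide, `O=[S:2]=O`. As drawn, the ring gives up its sulfur with both oxygens and leaves its four carbons as an open chain. C6-S2 and C7-S2 break. C6-C4 rises to a double bond, C5-C7 rises to a double bond, and C4-C5 drops to a single bond.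

The forecaster reasoned that nothing in the structure called for a stepwise path. It pictured a single transition state in which both carbon-sulfur bonds would stretch and sulfur dioxide would leave as a stable molecule. To the forecaster the ethyl group made the two sides of the ring unequal. Each methylene should take on some allylic character as its bond to sulfur stretched, and the forecaster mistakenly took the one next to the ethyl-bearing carbon to be slightly better stabilised by the alkyl group, which in fact does more at the end of C6's allyl unit than in the middle of C7's. So the forecaster expected C7-S2 to stretch a little further than C6-S2 at the transition state. Both bonds should still stop short of full fragmentation at that point, and the transition state should stand about midway in structure between the ring and the two products. The forecaster judged the height of the barrier from the kind of reaction, and it reasoned toward one figure for the electronic energy.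

Now to the calculation and the climb. What follows is electronic energy at ωB97M-V/def2-TZVP on geometries from B3LYP-D3(BJ)/def2-SVP in the gas phase wherever nothing else is named, with each barrier counted from the minimum at the reactant end of the path. The surrounding medium deserves a glance before the main figure. Going from the gas phase to the SMD (solvation model based on density) continuum model of acetonitrile at B3LYP-D3(BJ)/def2-SVP, in electronic energy, raises the barrier, counted from the reactant at its lowest located minimum, by 1.7 kcal/mol. Going from the gas phase to the SMD (solvation model based on density) continuum model of toluene at B3LYP-D3(BJ)/def2-SVP, in electronic energy, raises the barrier, counted from the reactant at its lowest located minimum, by 1.1 kcal/mol. For the height of the climb itself, the barrier in electronic energy above the minimum at the reactant end of the path in the gas phase, always with the saddle point and the minima on both sides as optimised at B3LYP-D3(BJ)/def2-SVP, comes to 19.4 kcal/mol at B3LYP-D3(BJ)/def2-SVP, 28.4 kcal/mol at M06-2X/6-311+G(d,p), 27.3 kcal/mol at PBE0-D3(BJ)/def2-SVP, 34.6 kcal/mol at ωB97X-D/def2-TZVP and 34.4 kcal/mol at ωB97M-V/def2-TZVP. The blind forecast of 34.0 kcal/mol for the barrier in electronic energy above the minimum at the reactant end of the path at ωB97M-V/def2-TZVP//B3LYP-D3(BJ)/def2-SVP in the gas phase was 0.4 kcal/mol too low, which counts as a hit. The step as a whole comes to a reaction energy of 15.7 kcal/mol in electronic energy between the minima at the two ends of the path at ωB97M-V/def2-TZVP//B3LYP-D3(BJ)/def2-SVP in the gas phase.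

Then the shape of the path. Along the path the bonds change in one stage. The ring has a C6-S2 distance of 1.84 Å at the reactant end of the path and a C7-S2 distance of 1.84 Å. The saddle point has a C6-S2 distance of 2.43 Å at the transition state; the forecast of 2.33 Å for C6-S2 was 0.10 Å too short, which counts as a hit. On the other side of the ring, the same structure has a C7-S2 distance of 2.19 Å; the forecast of 2.40 Å for C7-S2 was 0.21 Å too long. The guess that C7-S2 would stretch further than C6-S2 did not hold.

Lengths are one measure of a bond, and the electrons give another. By bond order is meant the Wiberg bond order in the IAO basis, by charge the IAO charge, at B3LYP-D3(BJ)/def2-SVP. The bond order of C6-S2 at the transition state, 0.29, is smaller than that of C7-S2, 0.42. In the carbon chain the same structure carries a bond order of 1.44 for C6-C4 at the transition state, a bond order of 1.32 for C5-C7 and a bond order of 1.45 for C4-C5. The charges start with sulfur, with 1.92 e on S2 at the reactant end of the path and 1.52 e on S2 at the transition state. C6 has -0.44 e on C6 at the reactant end of the path and -0.30 e on C6 at the transition state. C7 has -0.45 e on C7 at the reactant end of the path and -0.35 e on C7 at the transition state.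

What share of the change in bonding has the saddle point reached? C6-S2 stands at 61% of its change in bond order, and C7-S2 stands at 47% of its change in bond order. The two breaking bonds have made 54% of their change in bond order on average. The blind forecast that the transition state would be central holds: the transition state is central.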